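Question: how does the formyl group of `N/C=C(/O)N(N)C=O` travel from nitrogen to carbon to give `N/N=C(\O)C(N)C=O`, where along the path does the top lie, and how high is it?

The answer starts from the structures as drawn, with labels `N/[CH:5]=[C:1](/O)[N:2](N)[CH:8]=O>>N[CH:5]([CH:8]=O)/[C:1](O)=[N:2]/N`. C8 is the carbon of a formyl group and is bonded to N2 in the reactant. N2 also carries an amino group and is bonded to C1. C1 bears a hydroxyl group and is joined by a double bond to C5, which carries an amino group and one hydrogen. In the product the formyl group sits on C5. The C5-C8 bond forms and the C8-N2 bond breaks. The C5-C1 bond drops to a single bond, and the C1-N2 bond rises to a double bond. The reacting atoms C5, C1, N2 and C8 form a ring of four atoms at the transition state.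

What would one expect from these structures alone? The forecaster reasoned that the amino group on C5 and the hydroxyl group on C1 push electron density toward C5 (a mistake for the amino group, which pushes it toward C1), and that C8 is electrophilic. It therefore expected the path to open with an attack of C5 on C8, so that C5-C8 would change before C8-N2. Because formation would come first and cleavage second, the forecaster expected a profile in two stages. The transition state should sit in the middle of the path, in the forecaster's view. For the barrier the forecaster argued that the four-membered arrangement would be costly, and that the donor groups would temper the cost somewhat.

Now the calculation. For the conventions, the level is B3LYP-D3(BJ)/def2-SVP in the gas phase and the energies are given in electronic energy, unless something else is named; a barrier is counted from the minimum at the reactant end of the path; in addition, bond orders are Wiberg bond orders in the IAO basis and charges are IAO charges.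

The path is followed from the reactant end, and the thing to look at is the distance between C5 and C8 beside the bond from C8 to N2: at 24% of the stretch of the path in which the bonds change the electronic energy at B3LYP-D3(BJ)/def2-SVP in the gas phase is 25.3 kcal/mol above the minimum at the reactant end of the path, with C5-C8 at 2.56 Å (bond order 0.09), C8-N2 at 1.42 Å (1.01). The next question is where the top of the path lies. The transition state lies at 49% of the stretch of the path in which the bonds change. Regarding its position, the blind forecast that the transition state would be central holds: judged by how far the bond changes have come, the transition state is central. There the two bonds compare as follows: C5-C8 is further along than C8-N2 at the transition state.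

How high is this top? The path's own level yields a 43.3 kcal/mol barrier in electronic energy above the minimum at the reactant end of the path at B3LYP-D3(BJ)/def2-SVP in the gas phase. A single-point energy on the same geometries gives a 42.9 kcal/mol barrier in electronic energy above the minimum at the reactant end of the path at ωB97M-V/def2-TZVP//B3LYP-D3(BJ)/def2-SVP in the gas phase. On the height, then, the blind forecast of 36.0 kcal/mol for the barrier in electronic energy above the minimum at the reactant end of the path at B3LYP-D3(BJ)/def2-SVP in the gas phase was 7.3 kcal/mol too low.

Beyond the top, the same two bonds are to be watched up to the end of the stretch, where the formyl group stands on its new atom: at 100% of the stretch of the path in which the bonds change the electronic energy at B3LYP-D3(BJ)/def2-SVP in the gas phase is 10.7 kcal/mol above the minimum at the reactant end of the path, with C5-C8 at 1.56 Å (bond order 0.91), C8-N2 at 2.27 Å (0.10).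

Two questions on the course of the path remain. Do the bonds change in separate phases? The blind forecast that the path would run in two stages does not hold: along the path the bonds change in one stage. Turning to the sequence of the two bonds: the forecast that C5-C8 would change before C8-N2 along the path has the numbers leaning its way: they put C5-C8 ahead at the transition state, though not by enough on every measure for a firm call.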